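Which bonds have to be made and broken in `C[CH:6]([N:4]1C[CH2:5]1)[CH3:1]>>C[CH-:6][N+:4]1=[CH:5]C1.[CH4:1]`, and how high is the barrier for that?

The bonds that change in this step: a carbon-hydrogen bond forms, a carbon-carbon bond breaks, a carbon-hydrogen bond breaks and a carbon-nitrogen single bond becomes a double bond; the members of its class, steps that start from one molecule, drawn from two public data sets and recomputed here, share this pattern. For the class it counts which bonds change and which of them share an atom, nothing else in the molecule; no member has more than 10 non-hydrogen atoms.

C1-H5 is the bond that forms, while C6-C1 breaks and C5-H5 breaks. Start with the reactant, an aziridine: a three-membered ring of N4, C5 and one unlabelled carbon, with an isopropyl group on the nitrogen. C5 and the unlabelled ring carbon each hold two hydrogens, and H5 is one of the two on C5. N4 bears no hydrogen; its three bonds run to C5, to the unlabelled ring carbon and to C6. C6 is the carbon of the isopropyl group that is bonded to N4, and it holds one hydrogen and two methyl groups. C1 is the carbon of one of these methyl groups, and the other carries no label. Along the chain of bonds, C5, N4 and C6 stand between H5 and C1. Methane is one product, made of C1, its three hydrogens and H5. New in the other product, as drawn, are a double bond between N4 and C5, a positive charge on N4 and a negative charge on C6, which now bears one hydrogen and one methyl group, while C5 now bears one hydrogen.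

Both barriers count from the minimum at the reactant end of the path, at B3LYP-D3(BJ)/def2-SVP in the gas phase, with geometries and harmonic frequencies of that level; in this class one molecule passes through the saddle point. To the electronic barrier is added the change in zero-point energy, the energy that a molecule's vibrations keep even at absolute zero. A correction of -6.5 kcal/mol leads from this step's barrier of 83.7 kcal/mol in electronic energy to 77.2 kcal/mol with zero-point energy. -5.8 kcal/mol is the median correction over 69 of the class's steps, and -6.5 kcal/mol to -4.4 kcal/mol holds four in five of them; the step told here lies at the lower end of that range. With only the electronic barrier of a further step in hand: take off 5.8 kcal/mol, keep 1.4 kcal/mol as margin; at least four of five counted steps lay inside. Checked on this step itself: 77.9 kcal/mol from the rule, 77.2 kcal/mol from the calculation, a distance of 0.7 kcal/mol, inside the margin. B3LYP-D3(BJ)/def2-SVP puts this step's electronic barrier too low: on the same geometries ωB97M-V/def2-TZVP gives 91.9 kcal/mol.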